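In `C[Se@@:7](=[O:4])[CH2:3][CH2:6]C(F)(F)F` the selenium atom Se7 carries three groups: a methyl group, the oxygen O4 on a drawn double bond, and the methylene carbon C3. C3 is joined to a second methylene carbon, C6, and C6 bears the trifluoromethyl group and two hydrogens, one of which is the named H6. The drawing marks Se7 as a stereocentre. The whole reaction, with labels on the reacting atoms, is `C[Se@@:7](=[O:4])[CH2:3][CH2:6]C(F)(F)F>>C[Se:7][OH:4].FC(F)(F)[CH:6]=[CH2:3]`. The step drawn here, read from left to right, is a selenoxide syn elimination.

One molecule enters and two leave. Five bonds change, all among the atoms Se7, O4, C3, C6 and H6: one forms, two break, and two change their order. The H6-C6 bond breaks, and the new H6-O4 bond forms, so the hydrogen passes from carbon to oxygen within the one molecule. The C3-Se7 bond breaks as well, and this parts the carbon chain from selenium. The Se7-O4 bond drops to a single bond, and the C6-C3 bond rises to a double bond. Se7 now bears the methyl group and the hydroxyl oxygen O4 in `C[Se:7][OH:4]`, and its stereocentre mark is gone. The new double bond of `[CH2:3]=[CH:6]C(F)(F)F` ends in the methylene carbon C3 at one side, and at the other in C6, which now bears the trifluoromethyl group and one hydrogen. At the saddle point the reacting atoms O4, H6, C6, C3 and Se7 form a ring of five atoms.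

Gas phase, electronic energies, barriers from the reactant at its lowest located minimum; the geometries come from B3LYP-D3(BJ)/def2-SVP. +6.2 kcal/mol: by so much this step's barrier moves from B3LYP-D3(BJ)/def2-SVP, 15.7 kcal/mol, to ωB97M-V/def2-TZVP, 21.9 kcal/mol. Of its class 57 steps are computed alike: for them that move has a median of +7.7 kcal/mol, and eight of ten lie between +6.2 kcal/mol and +8.8 kcal/mol: this step lies at the lower edge of that span. The barrier at B3LYP-D3(BJ)/def2-SVP with the class's median added came within 1.5 kcal/mol of the barrier at ωB97M-V/def2-TZVP in eight of ten or more of these steps: allow for as much on a next step of the class. This step's own sum, 23.4 kcal/mol, misses its barrier at ωB97M-V/def2-TZVP by 1.5 kcal/mol: within the allowance; with nothing added the two barriers lie 6.2 kcal/mol apart; this step is one of the 57 steps counted.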